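`O=[C:4]1[O:1][C@@H:2]2[CH:3]=[CH:10][C@@:7]1(C(F)(F)F)[C:8](C(F)(F)F)=[CH:11]2>>O=[C:4]=[O:1].FC(F)(F)[c:7]1[cH:10][cH:3][cH:2][cH:11][c:8]1C(F)(F)F`

`O=[C:4]1[O:1][C@H:2]2[CH:3]=[CH:10][C@:7]1(C(F)(F)F)[C:8](C1CC1)=[CH:11]2>>O=[C:4]=[O:1].FC(F)(F)[c:7]1[cH:10][cH:3][cH:2][cH:11][c:8]1C1CC1`

Taken from left to right as drawn, the one reaction is a retro-Diels-Alder loss of carbon dioxide from the bicyclic adduct of a 2-pyrone and an alkyne and so is the other.

Same in the trifluoromethyl member and the cyclopropyl member: the left-hand side is one bicyclic lactone with bridgeheads C2 and C7, linked by three bridges, namely O1 and C4, then C3 and C10, then C11 and C8. C4 carries the carbonyl oxygen, and C7 carries a trifluoromethyl group in both members. The right-hand side of each is two molecules: carbon dioxide, built from C4, O1 and the carbonyl oxygen, and a benzene ring built from C7, C10, C3, C2, C11 and C8.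

Two bonds are gone on the right: C7-C4 and C2-O1 break. No pair of atoms is joined on the right that was unjoined on the left; the new bonding lies in bonds already there. O1-C4 rises to a double bond. C7-C10, C7-C8, C3-C2 and C2-C11, drawn single on the left, gain double-bond character in the benzene ring. C10-C3 and C8-C11, drawn double on the left, become ring bonds of that benzene ring.

The one changed group sits on C8: a trifluoromethyl group in the trifluoromethyl member, a cyclopropyl group in the cyclopropyl member. On the left, C8 is next to C7, an end of the broken C7-C4 bond. On the right, the group stands on ring carbon C8, beside C7.

Lower means more negative or less positive, and a lower member is named only where the two differ by more than 1.0 kcal/mol; one definition serves both members: right-hand side less left-hand side, taken between the separate, relaxed molecules of the two sides; the same structures, those optimised in the gas phase, are used in both media; what is compared throughout is the electronic reaction energy at B3LYP-D3(BJ)/def2-SVP.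

In the gas phase the trifluoromethyl member shows a reaction energy of -50.4 kcal/mol, the cyclopropyl member one of -48.0 kcal/mol; the two differ by 2.4 kcal/mol, with the trifluoromethyl member the lower.

The trifluoromethyl member's reaction energy in a conductor-like polarizable continuum model of acetonitrile amounts to -47.5 kcal/mol, the cyclopropyl member's to -44.9 kcal/mol; the difference comes to 2.6 kcal/mol, and the lower value belongs to the trifluoromethyl member.

The difference, the cyclopropyl member's reaction energy less the trifluoromethyl member's, is what a formal exchange would cost or give: the cyclopropyl member's reaction forwards together with the trifluoromethyl member's backwards.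

The step from the gas phase to the conductor-like model of acetonitrile changes the reaction energy of the trifluoromethyl member by +2.9 kcal/mol and that of the cyclopropyl member by +3.1 kcal/mol; the difference reads +2.4 kcal/mol in the gas phase and +2.6 kcal/mol in the conductor-like model of acetonitrile and so changes by 0.2 kcal/mol.

From 245 reactions of this class 326 pairs were formed and counted: a pair's difference changes by a median of 0.3 kcal/mol, against 3.1 kcal/mol for a reaction energy alone, both as sizes; in eight pairs out of ten the change is 0.5 kcal/mol or less; 247 pairs can be ranked in the gas phase, and in the conductor-like model of acetonitrile the ranking is unchanged in 234, reversed in none and lost, as too close, in 13; this pair is part of that count.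

In the case of one more pair from this class, the difference in the gas phase serves as the estimate in the conductor-like model of acetonitrile, to within 0.5 kcal/mol eight times out of ten; in 234 of the 247 ranked pairs the lower member stays the same; for a single reaction energy the median shift is 3.1 kcal/mol, two times the difference's 0.3 kcal/mol or more; the accuracy of the continuum model is not what these counts test.

For this pair the rule is off by 0.2 kcal/mol, a miss within the 0.5 kcal/mol that covers eight pairs in ten; the trifluoromethyl member stays the lower member, in the gas phase and in the conductor-like model of acetonitrile.

How often such an estimate holds was counted on some computed cases of the class; for further cases it may hold less often.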